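In `CC[S:7][O:1][CH2:4][C:5]#[CH:8]>>CC[S@@:7]([CH:8]=[C:5]=[CH2:4])=[O:1]`, the bond to be made is C8-S7 and the bond to be broken is C4-O1. As drawn, from left to right, this step is a [2,3]-sigmatropic rearrangement of a propargylic sulfenate to an allenyl sulfoxide.

The reactant, `[CH:8]#[C:5][CH2:4][O:1][S:7]CC`, is an open chain with no ring in it. Its sulfur atom S7 bears two groups as drawn: an ethyl group and O1. O1 links S7 to the methylene carbon C4, which carries two hydrogens. C4 is joined by a single bond to C5, which carries no hydrogen, and C5 is joined by a triple bond to the terminal carbon C8, which carries one hydrogen. The chain from S7 through O1, C4 and C5 to C8 thus has five atoms, and the new bond joins its two ends. The bond that is lost, C4-O1, lies inside that chain. No atom of either structure carries a formal charge as drawn, and the two structures are isomers. The ethyl group is the same on both sides of the arrow, and each carbon has the same hydrogens on both sides.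

Three further bonds change their order in the same step. C5-C4 rises to a double bond. O1-S7 rises to a double bond. C8-C5 drops to a double bond. At the saddle point, the reacting atoms S7, O1, C4, C5 and C8 form a ring of five atoms.

In the product, `[CH2:4]=[C:5]=[CH:8][S@@:7](=[O:1])CC`, S7 bears the ethyl group, the doubly bound O1 and C8, and it has a defined configuration as drawn. O1 now bears S7 alone. C5 stands between two double bonds, and C4 is a methylene end.

B3LYP-D3(BJ)/def2-SVP, gas phase, for energies, geometries and harmonic frequencies alike; in this class one molecule passes through the saddle point, and both barriers count from the reactant at its lowest located minimum. Added here is the change in zero-point energy, the energy that a molecule's vibrations keep even at absolute zero. A correction of -1.6 kcal/mol leads from 22.6 kcal/mol in electronic energy to 21.0 kcal/mol with zero-point energy. In the 66 reactions counted for this class the median correction is -1.5 kcal/mol, four in five from -1.8 kcal/mol to -1.3 kcal/mol. For a further reaction of the class: its electronic barrier less 1.5 kcal/mol, margin 0.3 kcal/mol: enough in at least four of five counted reactions. Here: 22.6 kcal/mol less 1.5 kcal/mol leaves 21.1 kcal/mol, against 21.0 kcal/mol computed: 0.1 kcal/mol apart, inside the margin.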